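Which bonds change in the step `[BH3-:9][NH3+:3].C[C:2](Cc1ccccn1)=[O:6]>>[BH2:9][NH2:3].C[C@H:2](Cc1ccccn1)[OH:6]`, and how high is its barrier? The bonds to be made are H3-O6 and H9-C2; the bonds to be broken are H3-N3 and B9-H9. The step drawn here, read from left to right, is a transfer of two hydrogens from an amine borane to a carbonyl group.

The amine borane `[BH3-:9][NH3+:3]` is a two-atom core of boron B9 and nitrogen N3, joined by a single bond as drawn. B9 bears a formal negative charge and three hydrogens, H9 among them. N3 bears a formal positive charge and three hydrogens, H3 among them. The ketone `C[C:2](=[O:6])Cc1ccccn1` has its carbonyl carbon C2 double-bonded to O6. C2 also bears a methyl group and a methylene group, and that methylene group leads to the ring carbon next to the nitrogen of a six-membered pyridine ring. The pyridine ring carries no atom labels and is a bystander as drawn: its bonds stand outside the list of those that change.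

The two reacting sites are thus a boron-nitrogen pair and a carbon-oxygen pair. H9 passes from B9 to C2, and H3 passes from N3 to O6. C2-O6 drops to a single bond. The new alcohol `C[C@@H:2]([OH:6])Cc1ccccn1` has C2 as a drawn stereocentre bearing the former H9, and O6 now carries the former H3 as a hydroxyl group. The other product, `[BH2:9][NH2:3]`, has two hydrogens on B9 and two on N3, and is drawn with formal charges gone from both atoms.

Electronic energies in the gas phase, barriers from the complex of the two partners; both levels on geometries from B3LYP-D3(BJ)/def2-SVP. From the separated molecules this step's barrier at B3LYP-D3(BJ)/def2-SVP reads 1.0 kcal/mol; they first bind to a complex 15.6 kcal/mol below them, and from that complex the barriers here are counted. Keep basis-set superposition in mind: with a double-zeta basis, partners that sit close use each other's basis functions, so the complex and the saddle point both come out a few kcal/mol too low relative to the separated molecules. Between B3LYP-D3(BJ)/def2-SVP and B3LYP-D3(BJ)/def2-TZVP this step's barrier moves by +0.7 kcal/mol: from 16.6 kcal/mol to 17.3 kcal/mol. Over 155 steps of the class, computed alike, that change has a median of +1.4 kcal/mol; its middle eight tenths run from +0.7 kcal/mol to +1.9 kcal/mol: this step lies at the lower edge of that span. Add the class's median to a barrier at B3LYP-D3(BJ)/def2-SVP: in eight of ten or more of these steps the sum lay within 0.7 kcal/mol of the barrier at B3LYP-D3(BJ)/def2-TZVP; on a next step of the class allow for as much. For this step too the sum came within the allowance: 18.0 kcal/mol, 0.7 kcal/mol from its barrier at B3LYP-D3(BJ)/def2-TZVP; taken as it is, the barrier at B3LYP-D3(BJ)/def2-SVP misses that at B3LYP-D3(BJ)/def2-TZVP by 0.7 kcal/mol; this step is itself among the 155 steps counted.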